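`C/[CH:6]=[N:9]/[CH:8]=O`

The ring in which the bonds change has four atoms at the saddle point, C6, N9, C8 and H6, and the step it belongs to is `C/[CH:6]=[N:9]/[CH:8]=O>>C[C:6]#[N:9].O=[CH2:8]`. Reading the structures, H6 is bonded to C6 in the reactant and to C8 in the products. C6 also carries the methyl group and is doubly bonded to N9, and N9 is singly bonded to C8, the carbon of the formyl group. Across the arrow, C8-H6 forms, C6-H6 breaks and C8-N9 breaks, while C6-N9, drawn double on the left, is drawn triple on the right. One molecule becomes two: a nitrile that keeps the methyl group, and formaldehyde, whose carbon C8 now carries two hydrogens.

A discussion of this case has to be exact about what its numbers rest on. The saddle point and the minima on both sides were optimised at B3LYP-D3(BJ)/def2-SVP, and each other level taken up below is a single point on those geometries. How high is the barrier, what is the reaction energy, and how far does each number differ from one level to the next?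

What follows is electronic energy at B3LYP-D3(BJ)/def2-SVP in the gas phase wherever nothing else is named, with each barrier counted from the minimum at the reactant end of the path. The calculation gives a 73.9 kcal/mol barrier in electronic energy above the minimum at the reactant end of the path at B3LYP-D3(BJ)/def2-SVP in the gas phase. Beside that barrier stands a reaction energy of 13.1 kcal/mol in electronic energy between the minima at the two ends of the path at B3LYP-D3(BJ)/def2-SVP in the gas phase.

The next level to take up shares its basis set with the level of the geometries. It yields a 74.0 kcal/mol barrier in electronic energy above the minimum at the reactant end of the path at B3LYP/def2-SVP//B3LYP-D3(BJ)/def2-SVP in the gas phase. For the two ends of the path it brings a reaction energy of 12.5 kcal/mol in electronic energy between the minima at the two ends of the path at B3LYP/def2-SVP//B3LYP-D3(BJ)/def2-SVP in the gas phase. As a shift, going from B3LYP-D3(BJ)/def2-SVP to B3LYP/def2-SVP//B3LYP-D3(BJ)/def2-SVP, in electronic energy in the gas phase, moves the barrier, counted from the minimum at the reactant end of the path, by 0.1 kcal/mol, which counts as about the same.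

The two remaining levels share a basis set that differs from the one used so far, and each has a functional of its own. The first of them yields a 72.8 kcal/mol barrier in electronic energy above the minimum at the reactant end of the path at M06-2X/def2-TZVP//B3LYP-D3(BJ)/def2-SVP in the gas phase. Its counterpart for the two ends of the path is a reaction energy of 9.2 kcal/mol in electronic energy between the minima at the two ends of the path at M06-2X/def2-TZVP//B3LYP-D3(BJ)/def2-SVP in the gas phase. As a shift, going from B3LYP-D3(BJ)/def2-SVP to M06-2X/def2-TZVP//B3LYP-D3(BJ)/def2-SVP, in electronic energy in the gas phase, lowers the barrier, counted from the minimum at the reactant end of the path, by 1.1 kcal/mol.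

The last level brings a 73.2 kcal/mol barrier in electronic energy above the minimum at the reactant end of the path at ωB97M-V/def2-TZVP//B3LYP-D3(BJ)/def2-SVP in the gas phase. For the two ends of the path it comes to a reaction energy of 10.0 kcal/mol in electronic energy between the minima at the two ends of the path at ωB97M-V/def2-TZVP//B3LYP-D3(BJ)/def2-SVP in the gas phase. As a shift, going from B3LYP-D3(BJ)/def2-SVP to ωB97M-V/def2-TZVP//B3LYP-D3(BJ)/def2-SVP, in electronic energy in the gas phase, moves the barrier, counted from the minimum at the reactant end of the path, by 0.7 kcal/mol, which counts as about the same.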